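`Fc1ccc(C[S@H+:2][SiH2-:6])cc1>>Fc1ccc(C[S:2][SiH3:6])cc1`

`c1ccc(CC[S@H+:2][SiH2-:6])cc1>>c1ccc(CC[S:2][SiH3:6])cc1`

As drawn, from left to right, either reaction is a shift of a hydrogen from sulfur to silicon in the Lewis adduct of a silylene with a single thiol molecule, the second half of the insertion into the S-H bond, computed in the gas phase.

Both reactions share one core. In the 4-fluorophenyl member and the benzyl member alike, the starting molecule has a sulfur atom, S2, bonded to three partners: a hydrogen, H2, a silicon atom, Si6, and a methylene carbon. S2 is drawn with a formal plus charge and Si6 with a formal minus charge, and Si6 carries two hydrogens of its own. In each reaction S2-H2 breaks and Si6-H2 forms. S2 and Si6 are joined on both sides of the arrow.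

The one change between the two lies away from these atoms. In the 4-fluorophenyl member, the methylene carbon on S2 bears a phenyl ring with fluorine para to that carbon. In the benzyl member, the same carbon bears a benzyl group, a second methylene leading to a plain phenyl ring. The changed group therefore sits on neither S2 nor Si6: it stands on the carbon next to S2, one atom further off.

The products are neutral silyl sulfides. S2 keeps its methylene carbon and Si6 and has no hydrogen left, while Si6 carries three hydrogens, the former H2 among them.

Two barriers that lie 1.0 kcal/mol or less apart count as too close to call; both levels use one set of geometries, optimised at B3LYP-D3(BJ)/def2-SVP; a barrier means, for both members, the height above the reactant at its lowest located minimum; electronic energy and the gas phase apply to every barrier here.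

At B3LYP-D3(BJ)/def2-SVP, the 4-fluorophenyl member has a barrier of 15.9 kcal/mol and the benzyl member one of 17.9 kcal/mol: the 4-fluorophenyl member has the lower barrier, by 2.0 kcal/mol.

At B3LYP-D3(BJ)/def2-TZVP the barrier is 17.2 kcal/mol for the 4-fluorophenyl member and 19.2 kcal/mol for the benzyl member: the 4-fluorophenyl member has the lower barrier, by 2.0 kcal/mol.

Set against B3LYP-D3(BJ)/def2-SVP, B3LYP-D3(BJ)/def2-TZVP moves the 4-fluorophenyl member's barrier by +1.3 kcal/mol and the benzyl member's by +1.3 kcal/mol; the gap, the benzyl member's barrier less the 4-fluorophenyl member's, stays at +2.0 kcal/mol: unchanged to the tenth.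

Over 123 counted pairs, made of 117 reactions of this class, the sizes of the moves have these medians: 1.3 kcal/mol for a barrier, 0.2 kcal/mol for a gap; for eight of ten gaps the move is 0.4 kcal/mol or less; taken over the 50 pairs whose gap is called at B3LYP-D3(BJ)/def2-SVP: the same order at B3LYP-D3(BJ)/def2-TZVP in 41, the other order in none, too close to call in 9; this pair is among those counted.

With a further pair of the class in view, the gap at B3LYP-D3(BJ)/def2-TZVP is usually found within 0.4 kcal/mol of the gap at B3LYP-D3(BJ)/def2-SVP; a single barrier is another matter: its median move, 1.3 kcal/mol, is at least twice the gap's, 0.2 kcal/mol; the 0.4 kcal/mol comes from the spread of the gaps' moves and says nothing of the error of either level.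

This pair's gap moves by 0.0 kcal/mol, within the allowance of 0.4 kcal/mol; and the order stands: the lower barrier is the 4-fluorophenyl member's at B3LYP-D3(BJ)/def2-SVP and at B3LYP-D3(BJ)/def2-TZVP.

How often such an estimate holds was counted on some computed cases of the class; for further cases it may hold less often.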